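In `CC/[CH:8]=[CH:4]/[CH2:1][Se@@:7](C)=[O:3]>>CC[C@@H:8]([CH:4]=[CH2:1])[O:3][Se:7]C`, C8-O3 has to be made and C1-Se7 has to be broken. As drawn, from left to right, this step is a [2,3]-sigmatropic rearrangement of an allylic sulfoxide or selenoxide (the Mislow-Evans type).

What does the carbon chain of the reactant carry? An ethyl group stands on C8. C8 and C4 each bear one hydrogen and share a double bond, drawn trans, with the ethyl group on C8 and C1 on C4 across it. C1 is a methylene carbon, with two hydrogens, and it is joined to Se7.

What surrounds the selenium? Se7 bears C1, a methyl group and O3, and O3 is drawn with a double bond to it. The drawing marks Se7 as a stereocentre. The methyl group stays on Se7 through the step, and the ethyl group stays on C8.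

Which atoms take part? As the labels run, O3, Se7, C1, C4 and C8 make an unbroken open line of five atoms, with O3 at one end and C8 at the other. Neither molecule as drawn contains a ring. C8-O3 forms between the two ends of that line. C1-Se7 breaks. At the saddle point the reacting atoms form a ring of five atoms.

What becomes of the remaining bonds? C4-C1 rises to a double bond. C8-C4 drops to a single bond. Se7-O3 drops to a single bond.

What is new in the product? C8 is now a stereocentre as drawn, bearing O3, a hydrogen, the ethyl group and a vinyl group made of C4 and C1. Se7 now bears two groups, O3 and the methyl group.

The geometries come from B3LYP-D3(BJ)/def2-SVP; the barriers, electronic energies in the gas phase, count from the reactant at its lowest located minimum. The barrier of this step: 8.4 kcal/mol at B3LYP/def2-SVP; 7.4 kcal/mol at B3LYP-D3(BJ)/def2-SVP; the move, -1.0 kcal/mol. That move has a median of -0.8 kcal/mol in its class (99 steps computed alike) and runs from -1.5 kcal/mol to +0.1 kcal/mol in eight of ten: this step lies inside that span. For a next step of this class computed alike: add the class's median to the barrier at B3LYP/def2-SVP and allow for 0.9 kcal/mol: in eight of ten or more of these steps the sum lay that near the barrier at B3LYP-D3(BJ)/def2-SVP. For this step the sum is 7.6 kcal/mol and the barrier at B3LYP-D3(BJ)/def2-SVP 7.4 kcal/mol: 0.2 kcal/mol apart, within the allowance; taken as it is, the barrier at B3LYP/def2-SVP misses that at B3LYP-D3(BJ)/def2-SVP by 1.0 kcal/mol; this step is one of the 99 steps counted.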